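`C[N-:7][N+:5]#[C:6]C(F)(F)F.COC(=O)[C:3]#[N:9]`

Bonds to make here: C6-N9 and N7-C3; nothing in `C[N-:7][N+:5]#[C:6]C(F)(F)F.COC(=O)[C:3]#[N:9]>>COC(=O)[c:3]1[n:7](C)[n:5][c:6](C(F)(F)F)[n:9]1` has to break. The step drawn here, read from left to right, is a 1,3-dipolar cycloaddition of a nitrile imine to a nitrile. The nitrile imine `C[N-:7][N+:5]#[C:6]C(F)(F)F` is a three-atom chain, N7, N5, C6. N7 carries a methyl group and the formal negative charge, N5 carries the formal positive charge and has no substituent, and C6 carries a trifluoromethyl group and is triple-bonded to N5. The nitrile `COC(=O)[C:3]#[N:9]` brings a two-atom unit, the triple bond N9-C3, with the methyl ester group on C3 and no substituent on N9. At the saddle point the reacting atoms form a ring of five atoms. New in the product `COC(=O)[c:3]1[n:9][c:6](C(F)(F)F)[n:5][n:7]1C` is a five-membered ring with no formal charges: C3 now bears N7 as well as the ester group, and C6 now bears N9 as well as the trifluoromethyl group. C6-N5 and N9-C3, both triple as drawn in the reactants, are ring bonds in it. Barriers from the separated molecules, in electronic energy, in the gas phase, on geometries optimised at B3LYP-D3(BJ)/def2-SVP. Between M06-2X/def2-TZVP and ωB97M-V/def2-TZVP this step's barrier moves by -2.0 kcal/mol: from 9.1 kcal/mol to 7.1 kcal/mol. That move has a median of -2.0 kcal/mol in its class (39 steps computed alike) and runs from -2.3 kcal/mol to -1.3 kcal/mol in eight of ten: this step lies inside that span. To estimate the barrier at ωB97M-V/def2-TZVP of a next step computed alike, take its barrier at M06-2X/def2-TZVP, add the median of the class and keep 0.7 kcal/mol as allowance; eight of ten or more of the counted steps lay inside. This step's own barriers, 9.1 kcal/mol at M06-2X/def2-TZVP and 7.1 kcal/mol at ωB97M-V/def2-TZVP, differ by 2.0 kcal/mol; adding the median gives 7.1 kcal/mol and leaves 0.0 kcal/mol: within the allowance. This step is itself among the 39 steps counted.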